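`c1ccc([C:9]#[N+:4][N-:5][C:8](C2OCCO2)=[CH2:2])cc1`

Which bonds have to be made and broken among the labelled atoms C9, N4, N5, C8 and C2 in `c1ccc([C:9]#[N+:4][N-:5][C:8](C2OCCO2)=[CH2:2])cc1>>c1ccc([C:9]2=[N:4][N:5]=[C:8](C3OCCO3)[CH2:2]2)cc1`?

The step drawn here, read from left to right, is a 1,5-electrocyclisation of an N-vinyl nitrile imine.

The one bond to be made is C9-C2, and the drawing has no bond that breaks. C9-N4, a triple bond on the left, drops to a double bond. N5-C8, a single bond on the left, rises to a double bond. C8-C2, the double bond of the vinyl unit, drops to a single bond.

The reactant is an open chain, neutral overall, that runs from C9 through N4, N5 and C8 to C2. N4 bears a formal positive charge and N5 a formal negative charge. C9 and C2 are the two ends of this chain, and the new bond joins them.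

The product is a neutral ring of five members, three carbons and two adjacent nitrogens, and it carries no formal charge on any atom. In this ring C2 stands between C9 and C8.

At the reacting atoms, C9 carries a phenyl ring and C2 carries two hydrogens. C8 carries a saturated ring, attached through the carbon that lies between the two oxygens of that ring. This saturated ring has five members, three carbons and two oxygens.

One set of geometries, optimised at B3LYP-D3(BJ)/def2-SVP, serves both levels; electronic energies in the gas phase are used throughout; each reaction energy is taken between the reactant and the product, each at its lowest located minimum. The reaction energy of this step is -37.5 kcal/mol at B3LYP-D3(BJ)/def2-SVP, -50.3 kcal/mol at ωB97M-V/def2-TZVP: a shift of -12.8 kcal/mol. Over 133 counted steps of this class, shifts run from -12.4 kcal/mol to -10.3 kcal/mol in eight cases of ten, with a median of -11.2 kcal/mol; this step, one of those counted, lies under that span. For a further step of this class, take 11.2 kcal/mol off the value at B3LYP-D3(BJ)/def2-SVP, and the result estimates that step's reaction energy at ωB97M-V/def2-TZVP, give or take 1.2 kcal/mol (how far that span reaches from its median); the margin tells how well the one level can stand in for the other in this class, not how accurate either is. This step by the rule: -37.5 kcal/mol less 11.2 kcal/mol comes to -48.7 kcal/mol; the calculation at ωB97M-V/def2-TZVP has -50.3 kcal/mol; the difference, 1.6 kcal/mol, is outside the margin.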